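I start with the ring of atoms in which the bonds change, and I read it off the drawing: `C/[CH:9]=[N+:5](/C)[O-:2].C[C:4]#[C:1]C1CCC1>>C[C@H:9]1[N:5](C)[O:2][C:4](C)=[C:1]1C1CCC1`. Five atoms make that ring: C9, N5, O2, C4 and C1. On the left, C9 carries a methyl group and a hydrogen and is double-bonded to N5. N5 carries another methyl group, a formal positive charge and O2, which holds the formal negative charge. In the other molecule, C4 carries a methyl group and C1 carries a ring of four carbons. The step drawn here, read from left to right, is a 1,3-dipolar cycloaddition of a nitrone to an alkyne. Two bonds form: C9-C1 and O2-C4. C9-N5 drops to a single bond. C1-C4 drops to a double bond.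

One saddle point lies between these two ends. What number do I call its barrier? Which kind of energy do I quote? How far does that number move with the level and the medium? I need a convention before I take any value. Energies are given in electronic energy at ωB97M-V/def2-TZVP//B3LYP-D3(BJ)/def2-SVP in the gas phase and a barrier is counted from the separated molecules, unless something else is named. On that footing, the calculation gives a 15.6 kcal/mol barrier at ωB97M-V/def2-TZVP//B3LYP-D3(BJ)/def2-SVP in the gas phase, in electronic energy, above the separated molecules. That is my baseline.

Now I walk through the kinds of energy, one at a time. Zero-point energy goes in now. I get a 16.9 kcal/mol barrier at ωB97M-V/def2-TZVP//B3LYP-D3(BJ)/def2-SVP in the gas phase, in electronic energy with zero-point energy, above the separated molecules. Enthalpy is my next stop, and here I read a 16.2 kcal/mol barrier at ωB97M-V/def2-TZVP//B3LYP-D3(BJ)/def2-SVP in the gas phase, in enthalpy, above the separated molecules. Free energy comes next, and I write down a 30.9 kcal/mol barrier at ωB97M-V/def2-TZVP//B3LYP-D3(BJ)/def2-SVP in the gas phase, in free energy (harmonic, 1 atm), above the separated molecules. I check the same switch at the geometry's own level. The barrier, counted from the separated molecules, rises by 15.3 kcal/mol when free energy (harmonic, 1 atm) takes the place of electronic energy at B3LYP-D3(BJ)/def2-SVP in the gas phase.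

The low modes are my next concern. The treatment after Grimme places each vibration's entropy between that of a harmonic oscillator and that of a free rotor, nearer the rotor the softer the vibration, while zero-point energy and enthalpy stay harmonic. With it I note a 30.9 kcal/mol barrier at ωB97M-V/def2-TZVP//B3LYP-D3(BJ)/def2-SVP in the gas phase, in free energy (low modes after Grimme, 1 atm), above the separated molecules. The standard state is the remaining switch. I note a 29.0 kcal/mol barrier at ωB97M-V/def2-TZVP//B3LYP-D3(BJ)/def2-SVP in the gas phase, in free energy (harmonic, 1 M), above the separated molecules. With the low modes treated as well, I arrive at a 29.0 kcal/mol barrier at ωB97M-V/def2-TZVP//B3LYP-D3(BJ)/def2-SVP in the gas phase, in free energy (low modes after Grimme, 1 M), above the separated molecules.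

Now I go back to electronic energy and change the level of theory. Keeping the structures of the saddle point and of the minima on both sides as B3LYP-D3(BJ)/def2-SVP gave them, the barrier in electronic energy above the separated molecules in the gas phase is 10.8 kcal/mol at B3LYP-D3(BJ)/def2-SVP, 10.0 kcal/mol at B3LYP-D3(BJ)/6-31G(d), 15.5 kcal/mol at M06-2X/6-311+G(d,p), 14.1 kcal/mol at PBE0-D3(BJ)/def2-TZVP and 15.6 kcal/mol at ωB97M-V/def2-TZVP. I take the shifts one at a time. With B3LYP-D3(BJ)/def2-SVP as the reference, B3LYP-D3(BJ)/6-31G(d)//B3LYP-D3(BJ)/def2-SVP moves the barrier, counted from the separated molecules, by no more than 0.8 kcal/mol, in electronic energy in the gas phase: the two values count as about the same. Next, with B3LYP-D3(BJ)/def2-SVP as the reference, M06-2X/6-311+G(d,p)//B3LYP-D3(BJ)/def2-SVP gives a barrier, counted from the separated molecules, that is 4.7 kcal/mol higher, in electronic energy in the gas phase. Then, with B3LYP-D3(BJ)/def2-SVP as the reference, PBE0-D3(BJ)/def2-TZVP//B3LYP-D3(BJ)/def2-SVP gives a barrier, counted from the separated molecules, that is 3.3 kcal/mol higher, in electronic energy in the gas phase.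

The medium is my final question. I take two solvents, each under two continuum models. For the first solvent, at B3LYP-D3(BJ)/def2-SVP, in electronic energy, a conductor-like polarizable continuum model of acetonitrile in place of the gas phase raises the barrier, counted from the separated molecules, by 4.2 kcal/mol. Under its other model, at B3LYP-D3(BJ)/def2-SVP, in electronic energy, the SMD (solvation model based on density) continuum model of acetonitrile in place of the gas phase raises the barrier, counted from the separated molecules, by 4.6 kcal/mol. For the second solvent, at B3LYP-D3(BJ)/def2-SVP, in electronic energy, a conductor-like polarizable continuum model of toluene in place of the gas phase raises the barrier, counted from the separated molecules, by 2.3 kcal/mol. Under its other model, at B3LYP-D3(BJ)/def2-SVP, in electronic energy, the SMD (solvation model based on density) continuum model of toluene in place of the gas phase raises the barrier, counted from the separated molecules, by 3.4 kcal/mol.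

That leaves where the step leads. The step has a reaction energy of -41.4 kcal/mol at ωB97M-V/def2-TZVP//B3LYP-D3(BJ)/def2-SVP in the gas phase, in electronic energy, between the minima at the two ends of the path. It has a reaction energy of -37.8 kcal/mol at B3LYP-D3(BJ)/def2-SVP in the gas phase, in electronic energy, between the minima at the two ends of the path.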